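`CCC[C@@H:6]1[CH2:2][c:1]2[cH:3][cH:5][cH:8][cH:7][c:9]21`

On the left of this reaction a propyl chain sits on C6, a ring carbon that also carries one hydrogen and is drawn as a stereocentre: `CCC[C@@H:6]1[CH2:2][c:1]2[cH:3][cH:5][cH:8][cH:7][c:9]21>>CCC/[CH:6]=[c:9]1/[c:1](=[CH2:2])[cH:3][cH:5][cH:8][cH:7]1`. As drawn, from left to right, this step is an electrocyclic ring opening of a cyclobutene.

Beside C6 stands C2, a bare methylene with two hydrogens and no substituent. Those two carbons are bonded to each other, and the four-membered ring closes through C1 and C9, the two carbons it shares with a benzene ring. C6 is attached to C9, and C2 to C1. The benzene ring carries nothing else: C3, C5, C8 and C7 each bear one hydrogen. The propyl chain is therefore the one substituent in the molecule, and it stands on one end of the bond that has to break.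

That bond is C6-C2, the link between the two ring carbons outside the benzene ring. No new link forms between atoms that were apart. C6-C9 rises to a double bond, and C1-C2 rises to a double bond. Inside the six-membered ring the bonds have to shift to make room. C1-C9 drops to a single bond, and C7-C9 and C1-C3 drop to single bonds as well. C3-C5 and C8-C7 gain double-bond character.

The product has lost the four-membered ring and is a six-membered carbon ring carrying two neighbouring double bonds that point out of the ring. One ends in C2, a plain methylene. The other ends in C6, which bears its hydrogen and the propyl chain and is no longer a stereocentre.

Both barriers are electronic energies in the gas phase, counted from the reactant at its lowest located minimum, on geometries from B3LYP-D3(BJ)/def2-SVP. At B3LYP-D3(BJ)/def2-SVP this step's barrier is 40.1 kcal/mol, at ωB97M-V/def2-TZVP 45.1 kcal/mol: a move by +5.0 kcal/mol. The 208 steps of its class computed alike show +3.4 kcal/mol in the median for that change, eight of ten between +1.7 kcal/mol and +4.7 kcal/mol: this step lies over the upper end of that span. What to allow for on a next step of this class computed alike: 1.7 kcal/mol around the barrier at B3LYP-D3(BJ)/def2-SVP with the class's median added, as in eight of ten or more of these steps. For this step too the sum came within the allowance: 43.5 kcal/mol, 1.6 kcal/mol from its barrier at ωB97M-V/def2-TZVP.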